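The forecaster thought of the tether first when it saw these structures: `C/[C:5](=[CH:6]\COC[CH:2]=[CH2:9])[CH:7]=[CH2:4]>>C[C:5]1=[CH:7][CH2:4][CH2:9][C@H:2]2COC[C@H:6]21`. The step drawn here, read from left to right, is an intramolecular Diels-Alder reaction.

Can you find the tether? Two methylene groups and an ether oxygen link C6 to C2. On one side of it lies the four-carbon unit C6, C5, C7 and C4, with a methyl group on C5. On the other side lies the vinyl group C2-C9. The product carries a five-membered ring with the oxygen in it, fused to a six-membered carbon ring. Which bonds must change? Two new bonds form, C6-C2 and C4-C9. C5-C7 rises to a double bond, and C6-C5, C7-C4 and C2-C9 each drop to a single bond.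

How high should the barrier be? The forecaster judged both reacting ends electronically plain, with no activating group on the vinyl end and only a weakly donating methyl group on the four-carbon unit. It expected the tether to lower the barrier somewhat by holding the reacting ends near one another. It expected the new five-membered ring and the methyl group to raise the barrier a little.

And the new bonds? The forecaster reasoned that the tether would pull C6 and C2 together first. It expected C6-C2 to be the more advanced bond, with C4-C9 lagging behind it. Neither new bond should be close to its final length, and the four-carbon unit should have only partly flattened. The forecaster concluded that the transition state would be central.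

Now you can turn to the calculation, and here are its terms: the setting, unless another is named: electronic energy, ωB97M-V/def2-TZVP//B3LYP-D3(BJ)/def2-SVP, the gas phase, with a barrier measured from the minimum at the reactant end of the path.

How high is the climb? With the saddle point and the minima on both sides kept as optimised at B3LYP-D3(BJ)/def2-SVP, the barrier in electronic energy above the minimum at the reactant end of the path in the gas phase comes to 18.0 kcal/mol at B3LYP-D3(BJ)/def2-SVP, 18.1 kcal/mol at B3LYP-D3(BJ)/6-31G(d), 23.6 kcal/mol at ωB97X-D/6-311+G(d,p), 22.2 kcal/mol at ωB97X-D/def2-SVP and 23.0 kcal/mol at ωB97M-V/def2-TZVP. The blind forecast of 26.0 kcal/mol for the barrier in electronic energy above the minimum at the reactant end of the path at ωB97M-V/def2-TZVP//B3LYP-D3(BJ)/def2-SVP in the gas phase was 3.0 kcal/mol too high. For the step as a whole, the calculation has a -40.4 kcal/mol reaction energy at ωB97M-V/def2-TZVP//B3LYP-D3(BJ)/def2-SVP in the gas phase, in electronic energy, between the minima at the two ends of the path.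

What do the new bonds look like at the saddle point? The optimised structure has C6-C2 measuring 2.26 Å at the transition state. The forecast of 2.18 Å for C6-C2 was 0.08 Å too short, which counts as a hit. Next you have C4-C9 measuring 2.30 Å. The forecast of 2.32 Å for C4-C9 was 0.02 Å too long, which counts as a hit. For scale, the path ends with C6-C2 measuring 1.56 Å at the product end of the path and C4-C9 measuring 1.54 Å.

How far along is everything at that point? One convention comes first: bond orders are Wiberg bond orders in the IAO basis and charges are IAO charges, at B3LYP-D3(BJ)/def2-SVP. The new bonds show a C6-C2 bond order of 0.30 at the transition state and a C4-C9 bond order of 0.34. The bonds of the old framework show a C5-C7 bond order of 1.33, a C6-C5 bond order of 1.47 and a C7-C4 bond order of 1.55. The vinyl group has a C2-C9 bond order of 1.56. The path has a single stage, and the saddle point has a synchronicity of 0.96 at the transition state. C6-C2 has made 32% of its change in bond order at the transition state, and C4-C9 has made 34% of its change in bond order. The two forming bonds have made 33% of their change in bond order on average. The blind forecast that the transition state would be central does not hold: the saddle point is early.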